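Exam question: what does the barrier of the step below come to at each level of theory when all the structures stem from one optimisation?

The step as drawn is `c1ccc([CH:4]=[N+:7]=[N-:1])cc1.N#CC[C:2]#[CH:9]>>N#CC[C:2]1=[CH:9][C@H:4](c2ccccc2)[N:7]=[N:1]1`. In the diazo compound, C4 bears a phenyl group and one hydrogen atom, and N7 stands between C4 and the terminal N1. In the alkyne, C9 is the terminal carbon with its hydrogen atom, and C2 carries a methylene group that leads on to the cyano group.

As drawn, from left to right, this step is a 1,3-dipolar cycloaddition of a diazo compound to an alkyne.

Two bonds form, C4-C9 and N1-C2. The product holds a five-membered ring of C2, C9, C4, N7 and N1. C4-N7 drops to a single bond. C9-C2 is drawn triple on the left and double on the right. At the saddle point the reacting atoms form a ring of five atoms.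

The saddle point and the minima on both sides were optimised at B3LYP-D3(BJ)/def2-SVP in the gas phase; every other level here is a single point on those structures. What does going to another level do to the barrier of this saddle point, and in which direction does each shift go?

Barriers are counted from the separated molecules; unless something else is named they are given in electronic energy, in the gas phase, at B3LYP-D3(BJ)/def2-SVP. The dispersion term comes up for the opening comparison: at B3LYP-D3(BJ)/def2-SVP, in electronic energy, the D3(BJ) dispersion term lowers the barrier, counted from the separated molecules, by 6.2 kcal/mol. Two further levels use another basis set. One of them comes next: from B3LYP-D3(BJ)/def2-SVP to M06-2X/6-311+G(d,p)//B3LYP-D3(BJ)/def2-SVP the barrier, counted from the separated molecules, rises by 3.3 kcal/mol; both barriers are in electronic energy in the gas phase. The other stands beside it: from B3LYP-D3(BJ)/def2-SVP to ωB97X-D/6-311+G(d,p)//B3LYP-D3(BJ)/def2-SVP the barrier, counted from the separated molecules, rises by 3.8 kcal/mol; both barriers are in electronic energy in the gas phase.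

What, then, are the barriers themselves? For this saddle point the geometry's own level yields a 10.8 kcal/mol barrier at B3LYP-D3(BJ)/def2-SVP in the gas phase, in electronic energy, above the separated molecules. The same structures carry a 17.0 kcal/mol barrier at B3LYP/def2-SVP//B3LYP-D3(BJ)/def2-SVP in the gas phase, in electronic energy, above the separated molecules. Next in the order comes a 14.1 kcal/mol barrier at M06-2X/6-311+G(d,p)//B3LYP-D3(BJ)/def2-SVP in the gas phase, in electronic energy, above the separated molecules. The remaining level assigns the saddle point a 14.6 kcal/mol barrier at ωB97X-D/6-311+G(d,p)//B3LYP-D3(BJ)/def2-SVP in the gas phase, in electronic energy, above the separated molecules.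

And the two ends of the path, the diazo compound and the alkyne on one side and the ring on the other? The calculation finds a reaction energy of -52.3 kcal/mol at B3LYP-D3(BJ)/def2-SVP in the gas phase, in electronic energy, between the separate, relaxed molecules of the two sides. With the dispersion term left out, the same minima have a reaction energy of -45.9 kcal/mol at B3LYP/def2-SVP//B3LYP-D3(BJ)/def2-SVP in the gas phase, in electronic energy, between the separate, relaxed molecules of the two sides. A single point on them yields a reaction energy of -53.4 kcal/mol at M06-2X/6-311+G(d,p)//B3LYP-D3(BJ)/def2-SVP in the gas phase, in electronic energy, between the separate, relaxed molecules of the two sides. The remaining level assigns the step a reaction energy of -56.7 kcal/mol at ωB97X-D/6-311+G(d,p)//B3LYP-D3(BJ)/def2-SVP in the gas phase, in electronic energy, between the separate, relaxed molecules of the two sides.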